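I begin with the bonds that change in this step: `N#C[C:9]1(C#N)[CH2:7][N:3]1c1ccc(-c2ccccc2F)cc1>>N#C[C-:9](C#N)[N+:3](c1ccc(-c2ccccc2F)cc1)=[CH2:7]`. C9-C7 breaks. N3-C7 rises to a double bond. Nothing new forms.

Now I read the atoms. C9 carries two cyano groups. C7 is a methylene carbon. N3 carries a phenyl ring, and that ring carries a second, fluorinated phenyl ring. The reactant has a three-membered ring. The product is open, with a formal plus charge on N3 and a formal minus charge on C9. The step drawn here, read from left to right, is a ring opening of an aziridine to an azomethine ylide.

That settles the bookkeeping, and three questions stay open. How high is the saddle point between these two structures? Where does the product sit relative to the reactant? How far do those two numbers differ from level to level?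

I fix the structures next. The saddle point and the minima on both sides were optimised at B3LYP-D3(BJ)/def2-SVP. Every other level here is a single point on those structures. What follows is electronic energy at B3LYP-D3(BJ)/def2-SVP in the gas phase wherever nothing else is named, with each barrier counted from the reactant at its lowest located minimum.

I start at the geometry's own level. The calculation gives a barrier in electronic energy above the reactant at its lowest located minimum at B3LYP-D3(BJ)/def2-SVP in the gas phase that comes to 24.3 kcal/mol. Across the step I write down a reaction energy in electronic energy between the separate, relaxed molecules of the two sides at B3LYP-D3(BJ)/def2-SVP in the gas phase that comes to -1.7 kcal/mol.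

Now I take away the dispersion term. What do the two numbers become? I note a barrier in electronic energy above the reactant at its lowest located minimum at B3LYP/def2-SVP//B3LYP-D3(BJ)/def2-SVP in the gas phase that comes to 23.9 kcal/mol. Beside it goes a reaction energy in electronic energy between the separate, relaxed molecules of the two sides at B3LYP/def2-SVP//B3LYP-D3(BJ)/def2-SVP in the gas phase that comes to -0.8 kcal/mol. At B3LYP-D3(BJ)/def2-SVP, in electronic energy, the D3(BJ) dispersion term moves the barrier, counted from the reactant at its lowest located minimum, by 0.4 kcal/mol, which counts as about the same.

I move on to another functional and keep the basis set. Does the reaction energy keep its sign here? My next entry is a barrier in electronic energy above the reactant at its lowest located minimum at ωB97X-D/def2-SVP//B3LYP-D3(BJ)/def2-SVP in the gas phase that comes to 30.1 kcal/mol. Its partner is a reaction energy in electronic energy between the separate, relaxed molecules of the two sides at ωB97X-D/def2-SVP//B3LYP-D3(BJ)/def2-SVP in the gas phase that comes to 5.4 kcal/mol. In electronic energy in the gas phase, the change from B3LYP-D3(BJ)/def2-SVP to ωB97X-D/def2-SVP//B3LYP-D3(BJ)/def2-SVP raises the barrier, counted from the reactant at its lowest located minimum, by 5.8 kcal/mol.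

One more level remains, and this time I change the basis set. I enter a barrier in electronic energy above the reactant at its lowest located minimum at B3LYP-D3(BJ)/6-31G(d)//B3LYP-D3(BJ)/def2-SVP in the gas phase that comes to 25.8 kcal/mol. Next to it I put a reaction energy in electronic energy between the separate, relaxed molecules of the two sides at B3LYP-D3(BJ)/6-31G(d)//B3LYP-D3(BJ)/def2-SVP in the gas phase that comes to -0.4 kcal/mol. In electronic energy in the gas phase, the change from B3LYP-D3(BJ)/def2-SVP to B3LYP-D3(BJ)/6-31G(d)//B3LYP-D3(BJ)/def2-SVP raises the barrier, counted from the reactant at its lowest located minimum, by 1.5 kcal/mol.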